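This step starts from a nitrogen that bears an ethyl group, an amino group and a carbamoyl group: `C[CH2:4][N:9](N)[C:2](N)=O>>C/[CH:4]=[N:9]/N.N[CH:2]=O`. By its class are meant the steps of two public data sets, computed anew, that share its pattern of bonds formed, broken and changed in order between the same elements. N9 is that nitrogen. The ethyl group is joined to it through C4, a methylene carbon that bears a methyl group and two hydrogens, of which H4 is the one that changes its partner. The carbamoyl group is joined to N9 through C2, the carbonyl carbon, which bears a doubly bonded oxygen and an amino group of its own. No atom in the drawn structures carries a formal charge. C4 and C2 are both joined to N9, so H4 passes between two carbons that flank one nitrogen. Two bonds break, C4-H4 and N9-C2; one forms, C2-H4; and C4-N9 rises to a double bond. The methyl group on C4, the amino group on N9, and the oxygen and amino group on C2 keep their bonds through the step. At the saddle point C2, H4, C4 and N9 form a ring of four atoms. One molecule gives two. The hydrazone of acetaldehyde, `C/[CH:4]=[N:9]/N`, has as its new feature the double bond between C4 and N9, drawn with the methyl group and the amino group on opposite sides of it. Formamide, `N[CH:2]=O`, is new in that C2 now bears the former H4 where N9 stood.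
The geometries come from B3LYP-D3(BJ)/def2-SVP; the barriers, electronic energies in the gas phase, count from the minimum at the reactant end of the path. 91.9 kcal/mol at M06-2X/def2-TZVP, 90.6 kcal/mol at ωB97M-V/def2-TZVP: this step's barrier moves by -1.3 kcal/mol between the two. The 86 steps of its class computed alike show -1.1 kcal/mol in the median for that change, eight of ten between -2.0 kcal/mol and -0.3 kcal/mol: this step lies inside that span. A next step of this class computed alike: its barrier at M06-2X/def2-TZVP plus the class's median, give or take 0.9 kcal/mol, is what to expect at ωB97M-V/def2-TZVP: it held in eight of ten or more of these steps. For this step the sum is 90.8 kcal/mol and the barrier at ωB97M-V/def2-TZVP 90.6 kcal/mol: 0.2 kcal/mol apart, within the allowance; with nothing added the two barriers lie 1.3 kcal/mol apart; this step is itself among the 86 steps counted.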